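On seeing the structures, the forecaster thought of a single exchange among four atoms. The reaction as drawn is `C[C:5](=O)[NH2:2].N[CH:1]=O>>C[C:5](=O)[C:1](N)=O.[NH3:2]`. Here Partner A is `N[CH:1]=O`, which bears C1 and H1, and partner B is `C[C:5]([NH2:2])=O`, which bears N2 and C5. H1 passes from C1 to N2, and C5 exchanges its bond to N2 for a bond to C1. Two bonds form, C5-C1 and N2-H1, and two break, C1-H1 and C5-N2. The reacting atoms form a ring of four atoms at the transition state.

How costly should this exchange be? The forecaster reasoned that H1 would leave a carbon with no acidic character. The neighboring carbonyl should give that hydrogen no help. The forecaster judged that N2 would be a poor acceptor while still bonded to C5, since its lone pair would be delocalized into the carbonyl of partner B. The forecaster argued that the new carbon-carbon bond would join two electron-poor carbonyl carbons with little driving force. Stretching C5-N2 should also sacrifice the delocalization within partner B. The bent path of H1 between two heavy atoms would add a geometric cost. The forecaster concluded that these costs would lead to one large figure for the barrier.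

What should the transition state look like? The forecaster pictured H1 shared between C1 and N2 near the midpoint of its transfer. C5-N2 should stretch past a normal amide bond and should stay partly intact. The overall trade of bonds should be roughly thermoneutral to mildly endothermic. That balance would place the transition state near the middle of the path.

How high is the barrier in the calculation? Barriers are counted from the complex of the two partners; unless something else is named they are given in electronic energy, in the gas phase, at ωB97M-V/def2-TZVP//B3LYP-D3(BJ)/def2-SVP. The step requires a 77.7 kcal/mol barrier in electronic energy above the complex of the two partners at ωB97M-V/def2-TZVP//B3LYP-D3(BJ)/def2-SVP in the gas phase. The blind forecast of 72.0 kcal/mol for the barrier in electronic energy above the complex of the two partners at ωB97M-V/def2-TZVP//B3LYP-D3(BJ)/def2-SVP in the gas phase came out 5.7 kcal/mol too low. The path as a whole carries a reaction energy of 10.0 kcal/mol in electronic energy between the minima at the two ends of the path at ωB97M-V/def2-TZVP//B3LYP-D3(BJ)/def2-SVP in the gas phase.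

What does each partner pay to reach the saddle point? The electronic distortion energy of partner B at B3LYP-D3(BJ)/def2-SVP in the gas phase, 22.3 kcal/mol, is smaller than that of partner A, 41.1 kcal/mol. Between the partners the calculation has an electronic interaction energy of 1.4 kcal/mol between the two distorted partners at the transition state at B3LYP-D3(BJ)/def2-SVP in the gas phase.

How far has the hydrogen left its carbon? The optimised structure takes C1-H1 from a C1-H1 distance of 1.12 Å at the reactant end of the path to a C1-H1 distance of 1.56 Å at the transition state. The forecast of 1.40 Å for C1-H1 came out 0.16 Å too short.

And the bond that C5 gives up? Here the path runs from a C5-N2 distance of 1.36 Å at the reactant end of the path to a C5-N2 distance of 1.59 Å at the transition state. The forecast of 1.90 Å for C5-N2 came out 0.31 Å too long.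

What of the two new bonds? The saddle point has a C5-C1 distance of 2.22 Å and an N2-H1 distance of 1.18 Å. Their final values are a C5-C1 distance of 1.55 Å at the product end of the path and an N2-H1 distance of 1.02 Å.

What remains of the electronic picture? The charges are IAO charges and the bond orders are of Wiberg's kind, in the IAO basis, at B3LYP-D3(BJ)/def2-SVP. The new bonds carry a C5-C1 bond order of 0.26 at the transition state and an N2-H1 bond order of 0.53. The old bonds carry a C1-H1 bond order of 0.27 and a C5-N2 bond order of 0.76. On the migrating atom, H1 carries 0.08 e on H1 at the reactant end of the path, then 0.27 e on H1 at the transition state. The carbon it leaves carries 0.31 e on C1 at the reactant end of the path, then 0.14 e on C1 at the transition state.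

Where on the path does the saddle point stand? C5-C1 has made 30% of its change in bond order, and N2-H1 has made 57% of its change in bond order. C1-H1 has made 70% of its change in bond order, and C5-N2 has made 40% of its change in bond order. On average the four forming and breaking bonds stand at 49% of their change in bond order, and the calculation adds a synchronicity of 0.81 at the transition state. The blind forecast that the transition state would be central holds: the saddle point is central.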